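`C/[C:2](C(O)[NH:7]C)=[CH:1]/O`

A hydroxyl group sits on C1 and a methyl group on C2 in the step `C/[C:2](C(O)[NH:7]C)=[CH:1]/O>>C[C-:2]1[C@@H](O)[N@@H+:7](C)[C@H:1]1O`. The class of this step gathers steps that start from one molecule, drawn from a public data set and recomputed alike, in each of which, as here, a carbon-nitrogen bond forms and a carbon-carbon double bond becomes a single bond. Of a structure only the changing bonds, and which of them have an atom in common, decide on membership; 10 non-hydrogen atoms is the largest member's size. The reactant is a single open-chain molecule, an enol whose double bond joins C1 and C2. C1 carries one hydrogen and the hydroxyl group. C2 carries the methyl group and a saturated carbon, and that carbon bears a second hydroxyl group, one hydrogen and N7. N7 is a secondary amine nitrogen: it bears one hydrogen and a methyl group of its own. The double bond is drawn with the hydroxyl group on C1 cis to the carbon that leads to N7. N7-C1 forms, and C2-C1 drops to a single bond. The product holds a four-membered ring of C1, C2, the hydroxyl-bearing carbon and N7. In it N7 bears a formal positive charge, C2 bears a formal negative charge, and C1 is a saturated carbon with the new bond to N7. The product is drawn as a single stereoisomer, with defined configuration at C1, N7 and the hydroxyl-bearing ring carbon. Counted from the minimum at the reactant end of the path: electronic energies, gas phase, geometries from B3LYP-D3(BJ)/def2-SVP throughout. At B3LYP-D3(BJ)/def2-SVP this step's barrier is 66.1 kcal/mol, at ωB97M-V/def2-TZVP 64.7 kcal/mol: a move by -1.4 kcal/mol. Among the 96 steps of its class computed alike the median move is -0.5 kcal/mol; between -3.4 kcal/mol and +2.8 kcal/mol lie eight of ten: this step lies inside that span. A small median move, -0.5 kcal/mol: the allowance is what to mind; for a next step computed alike expect the barrier at ωB97M-V/def2-TZVP within 3.3 kcal/mol of its barrier at B3LYP-D3(BJ)/def2-SVP plus the class's median: it held in eight of ten or more of these steps. This step's own barriers, 66.1 kcal/mol at B3LYP-D3(BJ)/def2-SVP and 64.7 kcal/mol at ωB97M-V/def2-TZVP, differ by 1.4 kcal/mol; adding the median gives 65.6 kcal/mol and leaves 0.9 kcal/mol: within the allowance. This step belongs to the 96 steps counted.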